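`CO[C:7](=[CH2:3])[O:9][CH2:2][C:8](c1cccc(Cl)c1)=[CH2:5]`

What is the barrier of this rearrangement, and which of its several numbers do you mean when you quote one?

Look at the groups first. C7 carries a methoxy group, the oxygen O9 and a double bond to the methylene end C3. O9 leads to the methylene C2, and C2 is joined to C8, which carries the chlorophenyl ring and a double bond to the methylene end C5. Drawn out, the step is `CO[C:7](=[CH2:3])[O:9][CH2:2][C:8](c1cccc(Cl)c1)=[CH2:5]>>CO[C:7]([CH2:3][CH2:5][C:8](c1cccc(Cl)c1)=[CH2:2])=[O:9]`.

The step drawn here, read from left to right, is a Claisen-type [3,3]-sigmatropic rearrangement of an allyl vinyl or allyl aryl ether, sulfide or amine.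

C3-C5 forms and O9-C2 breaks. C7-O9 rises to a double bond, and so does C2-C8, while C3-C7 drops to a single bond and C8-C5 does the same. The reacting atoms form a ring of six atoms, and at the saddle point that ring is a chair.

From the structures one would expect the step to release energy. The forecaster reasoned that a methyl ester carbonyl should be considerably more stable than the double bond at C7. The forecaster judged that the new alkene on the ring should be at least as stabilised as the old one. On the climb, the forecaster pictured a concerted passage in which the carbon-oxygen bond should go ahead of the new carbon-carbon bond. The aryl group on C8 should ease the climb slightly, and the meta chlorine should offset that only weakly. Folding the reactant out of its extended lowest form should add a cost.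

Now for numbers. What follows is electronic energy at ωB97M-V/def2-TZVP on geometries from B3LYP-D3(BJ)/def2-SVP in the gas phase, with each barrier counted from the reactant at its lowest located minimum, wherever nothing else is named. The climb to the saddle point comes out as a barrier of 23.2 kcal/mol above the reactant at its lowest located minimum, in electronic energy at ωB97M-V/def2-TZVP//B3LYP-D3(BJ)/def2-SVP in the gas phase. The blind forecast of 26.0 kcal/mol for the barrier in electronic energy above the reactant at its lowest located minimum at ωB97M-V/def2-TZVP//B3LYP-D3(BJ)/def2-SVP in the gas phase came out 2.8 kcal/mol too high.

That is one number of several, so take the kinds of energy in turn. Zero-point energy is the vibrational energy that a molecule keeps even in its lowest state, and the bare electronic energy leaves it out. Including it gives a barrier of 21.6 kcal/mol above the reactant at its lowest located minimum, in electronic energy with zero-point energy at ωB97M-V/def2-TZVP//B3LYP-D3(BJ)/def2-SVP in the gas phase. Next in line stands a barrier of 21.4 kcal/mol above the reactant at its lowest located minimum, in enthalpy at ωB97M-V/def2-TZVP//B3LYP-D3(BJ)/def2-SVP in the gas phase. Then comes a barrier of 22.4 kcal/mol above the reactant at its lowest located minimum, in free energy (harmonic, 1 atm) at ωB97M-V/def2-TZVP//B3LYP-D3(BJ)/def2-SVP in the gas phase. Going from electronic energy to free energy (harmonic, 1 atm) at B3LYP-D3(BJ)/def2-SVP in the gas phase moves the barrier, counted from the reactant at its lowest located minimum, by 0.8 kcal/mol: the two values count as about the same. Changing the treatment of the soft vibrations gives a barrier of 21.9 kcal/mol above the reactant at its lowest located minimum, in free energy (low modes after Grimme, 1 atm) at ωB97M-V/def2-TZVP//B3LYP-D3(BJ)/def2-SVP in the gas phase. The standard state comes last, and the harmonic treatment there gives a barrier of 22.4 kcal/mol above the reactant at its lowest located minimum, in free energy (harmonic, 1 M) at ωB97M-V/def2-TZVP//B3LYP-D3(BJ)/def2-SVP in the gas phase. The treatment after Grimme gives a barrier of 21.9 kcal/mol above the reactant at its lowest located minimum, in free energy (low modes after Grimme, 1 M) at ωB97M-V/def2-TZVP//B3LYP-D3(BJ)/def2-SVP in the gas phase.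

Now keep the geometries and change the method. With the saddle point and the minima on both sides kept as optimised at B3LYP-D3(BJ)/def2-SVP, the barrier in electronic energy above the reactant at its lowest located minimum in the gas phase comes to 19.5 kcal/mol at B3LYP-D3(BJ)/def2-SVP, 23.4 kcal/mol at M06-2X/6-31G(d), 24.8 kcal/mol at ωB97X-D/def2-SVP and 23.2 kcal/mol at ωB97M-V/def2-TZVP. Set against the starting method, from B3LYP-D3(BJ)/def2-SVP to M06-2X/6-31G(d)//B3LYP-D3(BJ)/def2-SVP the barrier, counted from the reactant at its lowest located minimum, rises by 3.9 kcal/mol; both barriers are in electronic energy in the gas phase. Likewise, from B3LYP-D3(BJ)/def2-SVP to ωB97X-D/def2-SVP//B3LYP-D3(BJ)/def2-SVP the barrier, counted from the reactant at its lowest located minimum, rises by 5.3 kcal/mol; both barriers are in electronic energy in the gas phase.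

Where does the step lead? The path ends with a reaction energy that comes to -39.2 kcal/mol between the minima at the two ends of the path, in electronic energy at ωB97M-V/def2-TZVP//B3LYP-D3(BJ)/def2-SVP in the gas phase. The starting method gives a reaction energy that comes to -38.0 kcal/mol between the minima at the two ends of the path, in electronic energy at B3LYP-D3(BJ)/def2-SVP in the gas phase. The calculation also holds a reaction energy that comes to -36.7 kcal/mol between the reactant and the product, each at its lowest located minimum, in electronic energy at ωB97M-V/def2-TZVP//B3LYP-D3(BJ)/def2-SVP in the gas phase. The blind forecast of -23.0 kcal/mol for the reaction energy in electronic energy between the reactant and the product, each at its lowest located minimum at ωB97M-V/def2-TZVP//B3LYP-D3(BJ)/def2-SVP in the gas phase came out 13.7 kcal/mol too high.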